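`CC1(Oc2ccc(cc2C=C1)CN(C[C:7]#[CH:5])S(c1ccc(OC)c(OC)c1)(=O)=O)C.[N:1](Cc1ccc(F)cc1)=[N+:4]=[N-:2]`

C5-N2 and C7-N1 have to form in `CC1(Oc2ccc(cc2C=C1)CN(C[C:7]#[CH:5])S(c1ccc(OC)c(OC)c1)(=O)=O)C.[N:1](Cc1ccc(F)cc1)=[N+:4]=[N-:2]>>c12cc(CN(S(=O)(=O)c3ccc(OC)c(OC)c3)C[c:7]3[n:1](Cc4ccc(cc4)F)[n:4][n:2][cH:5]3)ccc1OC(C=C2)(C)C`. The reaction is a cycloaddition of an azide to a terminal alkyne that gives the 1,5-triazole.

What has to give way in the reactants? No bond comes apart as drawn. C5-C7 is drawn as a triple bond, and N1-N4 and N4-N2 as double bonds.

What sits on the reacting atoms? C5 bears a hydrogen, and C7 bears the methylene group that ties the alkyne to the sulfonamide nitrogen. That nitrogen also carries the dimethoxyphenylsulfonyl group and a benzylic methylene on a bicyclic ether, whose ring double bond stands unchanged in the product. N1 bears the fluorobenzyl group, N2 is the terminal nitrogen of the azide, and N4 lies between them.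

What does the product look like? It holds a five-membered ring of three nitrogens and two carbons. The neighbouring ring atoms N1 and C7 carry the fluorobenzyl group and the methylene group. The neural network potential OrbMol v2 provided the energies and structures. The potential mimics ωB97M-V with def2-TZVPD. Energies and geometries both include a correction from a small network taught on related steps at the potential's target DFT level.

Do the two new bonds have the same length at the transition state, or is one of them shorter? C5-N2 at the saddle, 2.06 Å, is shorter than C7-N1, 2.20 Å. Against these stand C5-N2 at 1.35 Å at the end of the path and C7-N1 at 1.36 Å at the end of the path.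

What do the bonds carry at the saddle point? GFN2-xTB supplied both the charges and the Wiberg bond orders. The two new bonds show a bond order of 0.31 for C5-N2 at the transition state and a bond order of 0.23 for C7-N1. Beside them stand a bond order of 2.57 for C5-C7, a bond order of 1.50 for N1-N4 and a bond order of 2.01 for N4-N2.

Which of the two molecules gives electrons to the other? The substrate has given up electron density at the saddle point, and the fluorobenzyl azide has taken up electron density at the transition state.

How high is the barrier, and where does the step finish? The measure is gas-phase electronic energy, from the complex of both partners. The calculation shows a barrier of 23.3 kcal/mol. The step as a whole comes with a -70.4 kcal/mol reaction energy from one end of the path to the other. Only one starting arrangement and conformer of the partners was followed.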